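I begin with the drawing: `C/[N:3]=[CH:5]/[O:4][c:2]1ccccc1C#N>>C[N:3]([CH:5]=[O:4])[c:2]1ccccc1C#N`. The step drawn here, read from left to right, is a Chapman rearrangement. The forecaster thought at once of an aryl group moving from O4 to N3. I check the drawing myself. O4 is bonded to C2 of the benzene ring. The cyano group stands on the ring carbon next to C2. N3 carries a methyl group and is double-bonded to C5. C5 carries O4 and one hydrogen. On the right, N3 is bonded to C2, to C5 and to the methyl carbon. So C2-N3 forms and C2-O4 breaks. O4-C5 rises to a double bond. C5-N3 drops to a single bond. That much is plain.

Back to the forecaster's line of thought. The forecaster reasoned that N3 would attack C2 as the bond to O4 gave way. It pictured a tight cycle of N3, C5, O4 and C2 around the moving carbon. The forecaster reasoned that the cyano group should spread the charge gathering on the ring. That should help the attack and bring the barrier down. The forecaster argued that the tight cycle should force N3 onto C2 from an awkward angle. That approach should cost energy and work against the cyano group. The forecaster judged that this cost should count for more. It expected both partial bonds to C2 to be stretched to a similar extent. It expected C2-N3 to be the longer of the two. The forecaster concluded that the transition state should be central.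

I leave the forecast now and turn to the calculation. The setting, unless another is named: electronic energy, ωB97M-V/def2-TZVP//B3LYP-D3(BJ)/def2-SVP, the gas phase, with a barrier measured from the minimum at the reactant end of the path. I fix the two ends of the path first. The calculation has a -16.9 kcal/mol reaction energy at ωB97M-V/def2-TZVP//B3LYP-D3(BJ)/def2-SVP in the gas phase, in electronic energy, between the minima at the two ends of the path. Between those ends, the path runs in one stage. How high is the climb? Level after level on the same structures (the saddle point and the minima on both sides, from B3LYP-D3(BJ)/def2-SVP), the barrier in electronic energy above the minimum at the reactant end of the path in the gas phase reads 40.1 kcal/mol at B3LYP-D3(BJ)/def2-SVP, 43.6 kcal/mol at M06-2X/6-31G(d), 37.9 kcal/mol at PBE0-D3(BJ)/def2-TZVP, 40.1 kcal/mol at ωB97X-D/6-311+G(d,p) and 40.5 kcal/mol at ωB97M-V/def2-TZVP. The blind forecast of 32.0 kcal/mol for the barrier in electronic energy above the minimum at the reactant end of the path at ωB97M-V/def2-TZVP//B3LYP-D3(BJ)/def2-SVP in the gas phase came out 8.5 kcal/mol too low.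

Next I change the surroundings. Going from the gas phase to a conductor-like polarizable continuum model of toluene at B3LYP-D3(BJ)/def2-SVP, in electronic energy, lowers the barrier, counted from the reactant at its lowest located minimum, by 1.5 kcal/mol. Going from the gas phase to a conductor-like polarizable continuum model of acetonitrile at B3LYP-D3(BJ)/def2-SVP, in electronic energy, lowers the barrier, counted from the reactant at its lowest located minimum, by 2.7 kcal/mol.

Now the geometry, starting with the bond that breaks. The reactant has C2-O4 measuring 1.37 Å at the reactant end of the path. The optimised transition state has C2-O4 measuring 1.66 Å at the transition state. The forecast of 1.85 Å for C2-O4 came out 0.19 Å too long.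

I take the bond that forms next. The product carries C2-N3 measuring 1.42 Å at the product end of the path. The optimised transition state has C2-N3 measuring 1.80 Å at the transition state. The forecast of 2.05 Å for C2-N3 came out 0.25 Å too long.

I want a second yardstick beside the lengths. The bond orders are of Wiberg's kind, in the IAO basis and the charges are IAO charges, at B3LYP-D3(BJ)/def2-SVP. The calculation has C2-N3 with a bond order of 0.54 at the transition state and C2-O4 with a bond order of 0.62. Across the C5 end I find O4-C5 with a bond order of 1.28 and C5-N3 with a bond order of 1.61.

Charges next, atom by atom. On N3 I pair a charge of -0.31 e on N3 at the reactant end of the path with a charge of -0.20 e on N3 at the transition state. O4 carries a charge of -0.31 e on O4 at the reactant end of the path and then a charge of -0.36 e on O4 at the transition state.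

One question remains: where on the path does the transition state stand? C2-N3 has made 52% of its change in bond order. C2-O4 has made 38% of its change in bond order. On average the two forming and breaking bonds stand at 45% of their change in bond order. The blind forecast that the transition state would be central holds: the transition state is central.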